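What sits on the reacting atoms, before anything is assumed about them? The reaction as drawn is `[CH2:1]=[CH:5][CH:2]=[CH2:7].CC(C)C(=O)[CH:3]=[CH2:4]>>CC(C)C(=O)[C@H:3]1[CH2:7][CH:2]=[CH:5][CH2:1][CH2:4]1`. On one side stands butadiene, `[CH2:1]=[CH:5][CH:2]=[CH2:7]`, whose ends C1 and C7 are bare methylene groups and whose inner atoms C5 and C2 carry hydrogen and nothing else. On the other stands the ketone `[CH2:4]=[CH:3]C(=O)C(C)C`. Its C3 bears the carbonyl group, with the isopropyl group on the far side of that carbonyl, and its C4 is a bare methylene end. Every substituent in the system is therefore attached through C3.

Which bonds have to change? Two bonds form, C1-C4 and C7-C3. C1-C5 and C2-C7 each drop to a single bond, as does C4-C3, and C5-C2 rises to a double bond. The drawn product is a ring of six atoms with the acyl group on C3.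

So where is the fork? The bonds give no fork at all, because both paths make the same two. The paths go by their names, exo and endo. The exo path leads to `CC(C)C(=O)[C@H:3]1[CH2:7][CH:2]=[CH:5][CH2:1][CH2:4]1` and the endo path to `CC(C)C(=O)[C@@H:3]1[CH2:7][CH:2]=[CH:5][CH2:1][CH2:4]1`, two drawings that differ only in the configuration mark at C3. These are mirror images, and the hand drawn is arbitrary, because each path gives both enantiomers. On each path the reacting atoms form a ring of six atoms at the transition state, and each transition state is s-cis, with the carbonyl oxygen on the same side of its bond to C3 as the double bond C4-C3.

What could separate two such paths? The forecaster reasoned that the endo arrangement would bring the carbonyl carbon and oxygen near C5 and C2. It reasoned that this contact would help the endo path. The forecaster thought that attractive dispersion would help that path further. The isopropyl group should eat into the gain. The forecaster thought that a flexible open-chain acyl group would give a weaker contact than a rigid cyclic partner. The forecaster expected that the endo path would have the lower barrier by a small margin.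

The setting, unless another is named: electronic energy, ωB97M-V/def2-TZVP//B3LYP-D3(BJ)/def2-SVP, the gas phase, with a barrier measured from the separated molecules. The blind forecast that the endo path would have the lower barrier does not hold: the barrier in electronic energy above the separated molecules at ωB97M-V/def2-TZVP//B3LYP-D3(BJ)/def2-SVP in the gas phase on the endo path, 15.2 kcal/mol, and that on the exo path, 16.1 kcal/mol, are about the same.

How wide is the gap between the two saddle points? The barrier in electronic energy above the separated molecules at ωB97M-V/def2-TZVP//B3LYP-D3(BJ)/def2-SVP in the gas phase of the exo path and that of the endo path lie 0.9 kcal/mol apart, which counts as about the same. What may be said of the two paths as rivals? The endo path and the exo path lie too close to name a winner.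

The transition states themselves come next, and they need a measure: the bond orders are of Wiberg's kind, in the IAO basis, at B3LYP-D3(BJ)/def2-SVP. Where on the path do the saddle points stand? The transition state is early in both paths.

Which of the two new bonds has come further, C1-C4 at the bare methylene end or C7-C3 at the carbon bearing the ketone? Take the endo path: at the endo transition state, C7-C3 is less advanced than C1-C4. The exo path gets the same question, and C1-C4 is further along than C7-C3 at the exo transition state. Do the two paths part in the amounts behind those statements? The two paths are about the same in the mean share of their change in bond order that the two forming bonds have made, the share of its change in bond order that C1-C4 has made, the share of its change in bond order that C7-C3 has made and the synchronicity, all at the transition state.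

What of the other end of each path, the drawn products? The reaction energy in electronic energy between the separate, relaxed molecules of the two sides at ωB97M-V/def2-TZVP//B3LYP-D3(BJ)/def2-SVP in the gas phase on the endo path, -46.7 kcal/mol, and that on the exo path, -46.7 kcal/mol, are about the same.

One check remains, on the level used to optimise the geometries: what barriers does it give on its own? The barrier in electronic energy above the separated molecules at B3LYP-D3(BJ)/def2-SVP in the gas phase on the endo path, 8.4 kcal/mol, and that on the exo path, 9.4 kcal/mol, are about the same.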